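If I replace the dimethylcarbamoyl group on the diazo carbon with a phenyl group, what happens to the barrier of the cycloaddition with this alkyne, and what happens at the transition state?

Start with what is drawn. The dimethylcarbamoyl member runs as `CN(C)C(=O)[CH:4]=[N+:6]=[N-:1].FC(F)[C:7]#[CH:5]>>CN(C)C(=O)[C@H:4]1[N:6]=[N:1][C:7](C(F)F)=[CH:5]1`, and the phenyl member runs as `c1ccc([CH:4]=[N+:6]=[N-:1])cc1.FC(F)[C:7]#[CH:5]>>FC(F)[C:7]1=[CH:5][C@@H:4](c2ccccc2)[N:6]=[N:1]1`. In both, the group that varies sits directly on C4, the diazo carbon, which also carries one hydrogen. C4 is one of the atoms where a new bond forms. The alkyne is the same in both: C5 is its terminal carbon, and C7 carries the difluoromethyl group. Two bonds form, C4-C5 and N1-C7, and they close a ring of five atoms.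

From the structures alone, the forecaster reasoned that the difluoromethyl group would pull density out of the triple bond. It expected the barrier to depend mainly on how nucleophilic the diazo carbon would be. The carbonyl group of the amide should draw density away from C4 and weaken that interaction. A phenyl group would act as a mild donor and should make C4 more nucleophilic. The forecaster expected the phenyl member to have the lower barrier and it guessed at the size of the gap as well.

The level is ωB97M-V/def2-TZVP//B3LYP-D3(BJ)/def2-SVP in the gas phase and the energies are given in electronic energy, unless something else is named; a barrier is counted from the separated molecules. The blind forecast that the phenyl member would have the lower barrier holds: the barrier in electronic energy above the separated molecules at ωB97M-V/def2-TZVP//B3LYP-D3(BJ)/def2-SVP in the gas phase for the phenyl member, 12.4 kcal/mol, is lower than that for the dimethylcarbamoyl member, 17.1 kcal/mol. On the size of the gap, the blind forecast of 5.0 kcal/mol for the gap by which the phenyl member would lie below the other, both barriers taken in electronic energy above the separated molecules at ωB97M-V/def2-TZVP//B3LYP-D3(BJ)/def2-SVP in the gas phase, came out 0.3 kcal/mol too large, which counts as a hit. In the calculation, the barrier in electronic energy above the separated molecules at ωB97M-V/def2-TZVP//B3LYP-D3(BJ)/def2-SVP in the gas phase of the dimethylcarbamoyl member lies 4.7 kcal/mol above that of the phenyl member.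

Now look at each transition state. The group that varies stands on C4, and C4-C5 is the bond to look at now. The optimised structures show that C4-C5 at the transition state of the dimethylcarbamoyl member, 2.18 Å, is shorter than that bond at the transition state of the phenyl member, 2.22 Å. The other new bond, N1-C7, starts at the terminal nitrogen, two bonds away from C4. Here, N1-C7 at the transition state of the dimethylcarbamoyl member, 2.36 Å, is longer than that bond at the transition state of the phenyl member, 2.32 Å.

Next comes C4 itself. The charges are IAO charges and the bond orders are of Wiberg's kind, in the IAO basis, at B3LYP-D3(BJ)/def2-SVP. The charge on C4 at the transition state of the phenyl member, -0.12 e, is more positive than that at the transition state of the dimethylcarbamoyl member, -0.17 e. Among the other reacting atoms, the two members are about the same in the charge on N1, the charge on C5 and the charge on C7, all at the transition state. As for the position along the path, the transition state is early in both members.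

The step ends in the five-membered ring as drawn, and the reaction energy in electronic energy between the separate, relaxed molecules of the two sides at ωB97M-V/def2-TZVP//B3LYP-D3(BJ)/def2-SVP in the gas phase for the dimethylcarbamoyl member, -53.6 kcal/mol, is higher than that for the phenyl member, -56.4 kcal/mol. One more pair of barriers closes the account: the barrier in electronic energy above the separated molecules at B3LYP-D3(BJ)/def2-SVP in the gas phase for the dimethylcarbamoyl member, 11.9 kcal/mol, is higher than that for the phenyl member, 9.5 kcal/mol.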